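`O=c1o[c:3](-c2ccccc2)[cH:8][cH:9][cH:5]1.OC[C:4]#[CH:1]>>O=C1O[C@@:3]2(c3ccccc3)[CH:8]=[CH:9][C@@H:5]1[C:4](CO)=[CH:1]2`

`O=c1o[c:3](-c2ccccc2)[cH:8][cH:9][cH:5]1.[CH:4]#[CH:1]>>O=C1O[C@@:3]2(c3ccccc3)[CH:8]=[CH:9][C@@H:5]1[CH:4]=[CH:1]2`

Taken from left to right as drawn, the one reaction is a Diels-Alder reaction of a 2-pyrone with an alkyne and so is the other.

One group separates the two reactions: C4 of the alkyne carries a hydroxymethyl group in the hydroxymethyl member and a hydrogen atom in the hydrogen member. On the left-hand side of each reaction stand two separate molecules. One is the same in both members: a six-membered pyrone ring with a phenyl group on C3. The ring runs on from C3 through C8 and C9 to C5, and C5 is bonded to the carbonyl carbon. The ring oxygen lies between that carbon and C3. The other molecule is the alkyne, with C4 triply bonded to C1.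

On the right-hand side of each reaction stands one bicyclic molecule. Two bonds form, C5-C4 and C3-C1. They close a new six-membered carbon ring of C3, C8, C9, C5, C4 and C1, bridged between C3 and C5 by the ring oxygen and the carbonyl carbon. No bond is broken as drawn. On this side, C4-C1 and C9-C8 are double bonds, and C8-C3 and C5-C9 are single bonds.

The changed group sits directly on C4, an atom whose bonds change, on both sides of each reaction. On the right-hand side, C4 is bonded to C5 and doubly bonded to C1. In the hydroxymethyl group, the methylene carbon separates the oxygen from C4.

The same structures, those optimised at B3LYP-D3(BJ)/def2-SVP, are used at both levels; lower means further towards the negative; at 1.0 kcal/mol or less apart, two reaction energies are too close to call; one definition serves both members: right-hand side less left-hand side, taken between the separate, relaxed molecules of the two sides; neither the kind of energy nor the medium changes: each number is an electronic reaction energy in the gas phase.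

At B3LYP-D3(BJ)/def2-SVP the hydroxymethyl member shows a reaction energy of -34.3 kcal/mol, the hydrogen member one of -32.6 kcal/mol, so that the hydroxymethyl member lies 1.7 kcal/mol lower.

At ωB97M-V/def2-TZVP the reaction energy of the hydroxymethyl member is -38.2 kcal/mol and that of the hydrogen member -36.6 kcal/mol, so that the hydroxymethyl member lies 1.6 kcal/mol lower.

The hydrogen member's reaction energy less the hydroxymethyl member's equals the energy of an exchange on paper, in which the hydrogen member's reaction runs forwards and the hydroxymethyl member's backwards.

Putting ωB97M-V/def2-TZVP in place of B3LYP-D3(BJ)/def2-SVP shifts the hydroxymethyl member's reaction energy by -3.9 kcal/mol and the hydrogen member's by -4.0 kcal/mol; the difference reads +1.7 kcal/mol at B3LYP-D3(BJ)/def2-SVP and +1.6 kcal/mol at ωB97M-V/def2-TZVP and so changes by 0.1 kcal/mol.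

For this class the count runs over 533 pairs, which draw on 315 reactions: by size, reaction energies shift by 1.9 kcal/mol in the median and differences change by 0.4 kcal/mol; eight in ten differences change by no more than 0.9 kcal/mol; a lower member can be named at B3LYP-D3(BJ)/def2-SVP in 414 pairs: at ωB97M-V/def2-TZVP the same member is lower in 391, the other in none, and the call is too close in 23; that count includes this pair.

Looking ahead to the next pair of this class, carry the difference at B3LYP-D3(BJ)/def2-SVP over unchanged; eight times out of ten the difference at ωB97M-V/def2-TZVP lies within 0.9 kcal/mol of that; in 391 of the 414 ranked pairs the lower member stays the same; for a single reaction energy the median shift is 1.9 kcal/mol, two times the difference's 0.4 kcal/mol or more; agreement between the two settings is counted; the accuracy of either level is a separate matter.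

Carried over unchanged, this pair's difference would be off by 0.1 kcal/mol, within the 0.9 kcal/mol allowed; the ranking is the same both times: the hydroxymethyl member lies lower at B3LYP-D3(BJ)/def2-SVP and at ωB97M-V/def2-TZVP.

How often such an estimate holds was counted on some computed cases of the class; for further cases it may hold less often.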